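Question: for the step `C=C/[CH:5]=[N+:3](/C)[O-:1].C[C:2](C(F)(F)F)=[CH2:7]>>C=C[C@H:5]1[N:3](C)[O:1][CH2:7][C@:2]1(C)C(F)(F)F`, how much does the computed barrier differ from level to level when one set of structures is kept?

Two bonds have to be made: C5-C2 and O1-C7. No bond is drawn as breaking outright; C5-N3 and C2-C7 each drop to a single bond. C5 carries the vinyl group and is bonded to N3, which bears a methyl group and O1. C2 bears a methyl group and a trifluoromethyl group, and C7 is the methylene end of the alkene. The product has a five-membered ring of C5, N3, O1, C7 and C2, with the vinyl group still on C5.

The step drawn here, read from left to right, is a 1,3-dipolar cycloaddition of a nitrone to an alkene.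

The saddle point between the two sides is the exo one, with methyl as the reference group on the alkene, and at it the reacting atoms form a ring of five atoms. That saddle point and the minima on both sides were optimised at B3LYP-D3(BJ)/def2-SVP; every other level is a single point on those geometries.

Two things are open. What does going from that level to each of the others do to the barrier? And what barrier does each level then give? The setting, unless another is named: electronic energy, B3LYP-D3(BJ)/def2-SVP, the gas phase, with a barrier measured from the separated molecules.

Begin with the level that keeps the basis set and exchanges the functional: in electronic energy in the gas phase, the change from B3LYP-D3(BJ)/def2-SVP to PBE0-D3(BJ)/def2-SVP//B3LYP-D3(BJ)/def2-SVP lowers the barrier, counted from the separated molecules, by 1.3 kcal/mol. Then the basis set is exchanged as well: in electronic energy in the gas phase, the change from B3LYP-D3(BJ)/def2-SVP to PBE0-D3(BJ)/def2-TZVP//B3LYP-D3(BJ)/def2-SVP raises the barrier, counted from the separated molecules, by 4.8 kcal/mol. Two levels with other functionals and other basis sets remain. For the first of them, in electronic energy in the gas phase, the change from B3LYP-D3(BJ)/def2-SVP to ωB97M-V/def2-TZVP//B3LYP-D3(BJ)/def2-SVP raises the barrier, counted from the separated molecules, by 4.7 kcal/mol. For the second, in electronic energy in the gas phase, the change from B3LYP-D3(BJ)/def2-SVP to ωB97X-D/6-311+G(d,p)//B3LYP-D3(BJ)/def2-SVP raises the barrier, counted from the separated molecules, by 5.5 kcal/mol.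

With the shifts stated, the barriers themselves come in the same order of levels, headed by the level of the geometry: one set of structures, the saddle point and the minima on both sides as optimised at B3LYP-D3(BJ)/def2-SVP, gives a barrier in electronic energy above the separated molecules in the gas phase of 9.8 kcal/mol at B3LYP-D3(BJ)/def2-SVP, 8.5 kcal/mol at PBE0-D3(BJ)/def2-SVP, 14.6 kcal/mol at PBE0-D3(BJ)/def2-TZVP, 14.5 kcal/mol at ωB97M-V/def2-TZVP and 15.3 kcal/mol at ωB97X-D/6-311+G(d,p).

A final question concerns the two ends of the step: what energy separates the product from the reactants at each level? The level of the geometry has a -22.0 kcal/mol reaction energy at B3LYP-D3(BJ)/def2-SVP in the gas phase, in electronic energy, between the separate, relaxed molecules of the two sides. The single point that opened the shifts gives a -28.9 kcal/mol reaction energy at PBE0-D3(BJ)/def2-SVP//B3LYP-D3(BJ)/def2-SVP in the gas phase, in electronic energy, between the separate, relaxed molecules of the two sides. The next one in that order gives a -22.6 kcal/mol reaction energy at PBE0-D3(BJ)/def2-TZVP//B3LYP-D3(BJ)/def2-SVP in the gas phase, in electronic energy, between the separate, relaxed molecules of the two sides. The third single point comes out at a -27.6 kcal/mol reaction energy at ωB97M-V/def2-TZVP//B3LYP-D3(BJ)/def2-SVP in the gas phase, in electronic energy, between the separate, relaxed molecules of the two sides. The fourth has a -24.6 kcal/mol reaction energy at ωB97X-D/6-311+G(d,p)//B3LYP-D3(BJ)/def2-SVP in the gas phase, in electronic energy, between the separate, relaxed molecules of the two sides.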